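The reactant `C[Si](C)(C)/[CH:6]=[CH:8]\[O:4][CH2:2]/[CH:3]=[CH:5]/C` is an open chain built around one oxygen atom. O4 is bonded on one side to C8, a vinyl carbon, and on the other to C2, a methylene carbon. C8 is doubly bonded to C6, and C6 bears the trimethylsilyl group. C2 is joined to C3, which is doubly bonded to C5, and C5 bears a methyl group. The two ends of the chain of reacting atoms, C6 and C5, each carry one substituent.

What has to change to reach `C[Si](C)(C)[C@H:6]([C@@H:5](C)[CH:3]=[CH2:2])[CH:8]=[O:4]`? C6-C5 forms, and O4-C2 breaks. C8-O4 rises to a double bond, giving the aldehyde group. C2-C3 rises to a double bond, giving the terminal vinyl group. C6-C8 drops to a single bond. C3-C5 drops to a single bond. In the product C6 and C5 are neighbours and both are stereocentres, the silyl group on one and the methyl group on the other.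

Which shape does the saddle point take? The reacting atoms C6, C8, O4, C2, C3 and C5 form a ring of six atoms there, and the optimised structure has it as a boat. That saddle point, like the minima on both sides of it, was located at B3LYP-D3(BJ)/def2-SVP in the gas phase.

How high does this boat lie above the reactant, and where does the aldehyde lie? A word on the convention: what follows is electronic energy at B3LYP-D3(BJ)/def2-SVP in the gas phase wherever nothing else is named, with each barrier counted from the reactant at its lowest located minimum. For the climb the calculation finds a 31.0 kcal/mol barrier in electronic energy above the reactant at its lowest located minimum at B3LYP-D3(BJ)/def2-SVP in the gas phase. For the whole step it arrives at a reaction energy in electronic energy between the separate, relaxed molecules of the two sides at B3LYP-D3(BJ)/def2-SVP in the gas phase that comes to -12.6 kcal/mol.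

What do single points at other levels make of these same quantities? Take the one related to the geometry's own in carrying the same dispersion term. The saddle point then stands for a 33.8 kcal/mol barrier in electronic energy above the reactant at its lowest located minimum at PBE0-D3(BJ)/def2-TZVP//B3LYP-D3(BJ)/def2-SVP in the gas phase. As for the difference, set against B3LYP-D3(BJ)/def2-SVP, PBE0-D3(BJ)/def2-TZVP//B3LYP-D3(BJ)/def2-SVP raises the barrier, counted from the reactant at its lowest located minimum, by 2.7 kcal/mol, both in electronic energy in the gas phase. The aldehyde comes with a reaction energy in electronic energy between the separate, relaxed molecules of the two sides at PBE0-D3(BJ)/def2-TZVP//B3LYP-D3(BJ)/def2-SVP in the gas phase that comes to -13.5 kcal/mol.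

What does the range-separated level in the set give? The result is a 37.3 kcal/mol barrier in electronic energy above the reactant at its lowest located minimum at ωB97X-D/def2-TZVP//B3LYP-D3(BJ)/def2-SVP in the gas phase. Here, set against B3LYP-D3(BJ)/def2-SVP, ωB97X-D/def2-TZVP//B3LYP-D3(BJ)/def2-SVP raises the barrier, counted from the reactant at its lowest located minimum, by 6.3 kcal/mol, both in electronic energy in the gas phase. The step as a whole has a reaction energy in electronic energy between the separate, relaxed molecules of the two sides at ωB97X-D/def2-TZVP//B3LYP-D3(BJ)/def2-SVP in the gas phase that comes to -14.5 kcal/mol.

One level remains. How does the boat come out there? The single points yield a 39.1 kcal/mol barrier in electronic energy above the reactant at its lowest located minimum at M06-2X/def2-TZVP//B3LYP-D3(BJ)/def2-SVP in the gas phase. The product side shows a reaction energy in electronic energy between the separate, relaxed molecules of the two sides at M06-2X/def2-TZVP//B3LYP-D3(BJ)/def2-SVP in the gas phase that comes to -11.5 kcal/mol. In this last case, set against B3LYP-D3(BJ)/def2-SVP, M06-2X/def2-TZVP//B3LYP-D3(BJ)/def2-SVP raises the barrier, counted from the reactant at its lowest located minimum, by 8.1 kcal/mol, both in electronic energy in the gas phase.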